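The bonds to be made and broken are read from the reaction `CC(=O)[C:2]1=[CH:1][C@H:5](C)[S:7](=O)(=O)[CH2:8]1>>CC(=O)[C:2](/[CH:1]=[CH:5]/C)=[CH2:8].O=[S:7]=O`: C5-S7 and C8-S7 break, C5-C1 and C2-C8 each rise to a double bond, and C1-C2 drops to a single bond. The step drawn here, read from left to right, is a cheletropic loss of sulfur dioxide from a 3-sulfolene to a diene. The reactant is a five-membered ring of four carbon atoms and the sulfur atom S7, linked in the order C2, C1, C5, S7, C8. S7 carries two doubly bonded oxygen atoms and is attached to the ring carbons C5 and C8. The one carbon-carbon double bond of the ring lies between C1 and C2. C2 carries an acetyl group, attached through its carbonyl carbon, and C1 carries one hydrogen atom. C5 carries a methyl group and one hydrogen atom and is a stereocentre, drawn with a defined configuration. C8 is a methylene group lying between S7 and C2. Both breaking bonds therefore run from S7 to a carbon next to the ring double bond: C5 is attached to C1, and C8 to C2. The acetyl and methyl groups are unchanged across the arrow. The step gives two molecules. One is sulfur dioxide, in which S7 keeps its two oxygen atoms and has no bond to carbon. The other is an open chain with the new double bonds C5-C1 and C2-C8, joined through C1-C2. In it, C8 is a methylene end, C2 still bears the acetyl group, and C5 is no longer a stereocentre; the C5-C1 double bond is drawn trans. Gas phase, electronic energies, barriers from the reactant at its lowest located minimum; the geometries come from B3LYP-D3(BJ)/def2-SVP. 18.8 kcal/mol at B3LYP/def2-SVP, 19.2 kcal/mol at B3LYP-D3(BJ)/def2-SVP: this step's barrier moves by +0.4 kcal/mol between the two. In its class, 477 steps computed alike, the same change comes to 0.0 kcal/mol in the median and to between -1.0 kcal/mol and +1.1 kcal/mol in eight of ten: this step lies inside that span. Between B3LYP/def2-SVP and B3LYP-D3(BJ)/def2-SVP the class's median move is small, 0.0 kcal/mol: on a next step of this class computed alike it is the allowance that counts: 1.1 kcal/mol around the barrier at B3LYP/def2-SVP with the median added, as in eight of ten or more of these steps. Held against this step: the sum, 18.8 kcal/mol, lies 0.4 kcal/mol from the barrier at B3LYP-D3(BJ)/def2-SVP, 19.2 kcal/mol: inside the allowance. B3LYP-D3(BJ)/def2-SVP puts this step's barrier too low: on the same geometries ωB97M-V/def2-TZVP gives 32.9 kcal/mol.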